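The question is what the step `ClC(Cl)(Cl)[C:3]([O:4][C@H:8](C1OCCO1)[CH:5]=[CH2:2])=[NH:9]>>ClC(Cl)(Cl)[C:3](=[O:4])[NH:9][CH2:2]/[CH:5]=[CH:8]/C1OCCO1` does to its bonds and where it stands in its class. N9-C2 has to be made and O4-C8 has to be broken. As drawn, from left to right, this step is a [3,3]-sigmatropic rearrangement of an allylic imidate to an amide (the Overman type). The reactant is a trichloroacetimidate. Its C3 carries the trichloromethyl group, a double bond to N9 and a single bond to O4, and N9 bears one hydrogen. O4 is joined to C8, a stereocentre drawn with a defined configuration. The other substituents on C8 are one hydrogen, a vinyl group made up of C5 and C2, and a dioxolane ring, a five-membered ring attached through the carbon that lies between its two oxygens. C2 is the methylene end of the vinyl group and has no bond to N9 on this side. The product is a trichloroacetamide, with O4 as the carbonyl oxygen on C3. N9 bears one hydrogen and links C3 to C2 through the new N9-C2 bond. C2 is a methylene group between N9 and C5. With O4-C8 lost, C8 carries one hydrogen and the dioxolane ring and is no longer a stereocentre. In the same step, C3-O4 rises to a double bond and N9-C3 drops to a single bond. C5-C2 drops to a single bond and C8-C5 rises to a double bond, which is drawn trans, with C2 on C5 and the dioxolane ring on C8. The geometries come from B3LYP-D3(BJ)/def2-SVP and stay the same at both levels; all energies are electronic energies in the gas phase; reaction energies are differences between the reactant and the product, each at its lowest located minimum. This step's reaction energy is -17.9 kcal/mol at B3LYP-D3(BJ)/def2-SVP and -15.8 kcal/mol at ωB97M-V/def2-TZVP: the reaction energy shifts by +2.1 kcal/mol. Within the class, over 279 counted steps, the median shift is +2.6 kcal/mol, with eight of ten between +0.6 kcal/mol and +4.7 kcal/mol; this step is among those counted and lies inside that span. As to a further step of the class, add 2.6 kcal/mol to its reaction energy at B3LYP-D3(BJ)/def2-SVP to estimate the one at ωB97M-V/def2-TZVP, with a margin of 2.1 kcal/mol, as far as that span reaches from the median; it is the shift's spread that the margin measures: how near either level comes to the true value is another matter. On this step: -17.9 kcal/mol plus 2.6 kcal/mol gives -15.3 kcal/mol, where ωB97M-V/def2-TZVP gives -15.8 kcal/mol, 0.5 kcal/mol away, inside the margin.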